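Reading the drawn structures for what sits on and next to the reacting atoms: `C/[N+:9]([CH2-:2])=[CH:3]/[C:6](C)=O.CO[C:5](C)=[CH2:1]>>CO[C@@:5]1(C)[CH2:2][N:9](C)[C@@H:3]([C:6](C)=O)[CH2:1]1`.

The step drawn here, read from left to right, is a 1,3-dipolar cycloaddition of an azomethine ylide to an alkene.

Ylide side: N9 carries the formal positive charge and a methyl group, and it is flanked by the two reacting carbons. C2 is a plain methylene end with the formal negative charge. C3 is the other end, double-bonded to N9, with one hydrogen and an acetyl group attached through C6. Alkene side: C1 is an unsubstituted methylene end, and C5 carries a methoxy group and a methyl group. Note to self on the pairing: the ends join crosswise, C3 with C1 and C2 with C5. C3-C1 forms and C2-C5 forms, two new carbon-carbon bonds, and C1-C5 and C3-N9 each drop to a single bond. The product has a five-membered ring holding one nitrogen, with no formal charges left. C5 and C3 are drawn as stereocentres: C5 bears the methoxy and methyl groups, C3 the acetyl group and a hydrogen. N9 is now a neutral amine nitrogen bearing its methyl group.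

Both barriers count from the separated molecules, at B3LYP-D3(BJ)/def2-SVP, with geometries and harmonic frequencies of that level, as ideal gases at 298.15 K and 1 atm each; in this class two molecules meet at the saddle point. Zero-point energy, thermal enthalpy and entropy all change on the way up; the first two changes, and minus the temperature times the third, make the electronic barrier a free energy of activation. In electronic energy the barrier is 7.7 kcal/mol, in free energy 22.5 kcal/mol: this step's correction comes to +14.8 kcal/mol. The entropy term alone comes to +14.1 kcal/mol: at the saddle point two molecules move as one unit, and free motion has turned into vibration. 170 of this class's steps give a median correction of +14.3 kcal/mol; their middle four fifths span +13.3 kcal/mol to +15.2 kcal/mol; the step told here lies inside that range. For a further step of the class: its electronic barrier plus 14.3 kcal/mol, margin 1.0 kcal/mol: enough in at least four of five counted steps. This step's own sum, 22.0 kcal/mol, misses the computed 22.5 kcal/mol by 0.5 kcal/mol: inside the margin.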